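The forecaster could see the structures, the bonds that change, the level, the medium and the question, and it saw no number of the calculation. The reaction as drawn is `Cc1cccc([C:8](=[O:7])[CH2:4][C:9](=[O:3])[O-:2])c1>>Cc1cccc([C:8]([O-:7])=[CH2:4])c1.[C:9](=[O:3])=[O:2]`. The step drawn here, read from left to right, is a loss of carbon dioxide from a beta-keto carboxylate. On the left, a six-membered aromatic ring bears a methyl group and, meta to it, the side chain. C8 is the ketone carbon, bonded to the ring, to O7 and to C4. C4 is a methylene carbon between C8 and C9. C9 is the carboxylate carbon, doubly bonded to O3 and singly bonded to O2, which bears the formal negative charge. On the right, C9 stands apart with O2 and O3 as carbon dioxide. The formal negative charge sits on O7, and C4 is a methylene end doubly bonded to C8. The ring and its methyl group are drawn alike on both sides. The bond that must break is C9-C4. C4-C8 rises to a double bond, C8-O7 drops to a single bond and O2-C9 rises to a double bond.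

The forecaster reasoned that the carboxylate would have to give up its stabilization and its solvation as it turned into neutral carbon dioxide. The negative charge would have to migrate to the developing fragment around C4. The forecaster argued that this cost would set the barrier, and it inferred a single figure from the structures alone. The forecaster pictured C9-C4 as considerably stretched at the transition state. It reasoned that charge transfer from the carboxylate would require substantial cleavage before the carbon dioxide fragment became linear and the other fragment planar. The forecaster assumed a length typical of fragmentations, and it judged one value best. The forecaster assumed that the products would lie downhill in free energy once carbon dioxide had left. It reasoned that the bond would be broken to a large degree at the saddle point. The forecaster concluded that the transition state would be central.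

The height of the step comes next. Unless something else is named, barriers are counted from the minimum at the reactant end of the path and given in free energy (low modes after Grimme, 1 atm), in a conductor-like polarizable continuum model of water, at ωB97M-V/def2-TZVP//B3LYP-D3(BJ)/ma-def2-SVP (with p functions on hydrogen); the geometries were optimised in that medium too. With the saddle point and the minima on both sides kept as optimised at B3LYP-D3(BJ)/ma-def2-SVP (with p functions on hydrogen), the barrier in free energy (low modes after Grimme, 1 atm) above the minimum at the reactant end of the path in a conductor-like polarizable continuum model of water comes to 22.1 kcal/mol at B3LYP-D3(BJ)/ma-def2-SVP (with p functions on hydrogen), 17.6 kcal/mol at B3LYP-D3(BJ)/def2-TZVP, 20.3 kcal/mol at PBE0-D3(BJ)/def2-TZVP, 20.9 kcal/mol at ωB97X-D/def2-TZVP and 21.2 kcal/mol at ωB97M-V/def2-TZVP. The blind forecast of 27.0 kcal/mol for the barrier in free energy (low modes after Grimme, 1 atm) above the minimum at the reactant end of the path at ωB97M-V/def2-TZVP//B3LYP-D3(BJ)/ma-def2-SVP (with p functions on hydrogen) in a conductor-like polarizable continuum model of water lies 5.8 kcal/mol over the calculated value. For the whole step, the calculation places a 17.2 kcal/mol reaction energy at ωB97M-V/def2-TZVP//B3LYP-D3(BJ)/ma-def2-SVP (with p functions on hydrogen) in a conductor-like polarizable continuum model of water, in free energy (low modes after Grimme, 1 atm), between the minima at the two ends of the path. At this level and between these minima, the forecaster's guess that the products would lie downhill does not hold.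

The saddle point between the two ends carries a single imaginary frequency of 267i cm-1. Along the path the bonds change in one stage. The optimised structures have C9-C4 at 1.56 Å at the reactant end of the path and C9-C4 at 2.54 Å at the transition state. The forecast of 2.15 Å for C9-C4 is 0.39 Å shorter than the calculated value.

The electronic structure of the saddle point is the next question. Charges are IAO charges and bond orders are Wiberg bond orders in the IAO basis, at B3LYP-D3(BJ)/ma-def2-SVP (with p functions on hydrogen). Around the ketone carbon and the breaking bond, the optimised saddle point has a C9-C4 bond order of 0.14 at the transition state, a C4-C8 bond order of 1.48 and a C8-O7 bond order of 1.39. The two bonds from C9 to oxygen stand at an O2-C9 bond order of 1.84 and a C9-O3 bond order of 1.85. Atom C4 has a charge of -0.37 e on C4 at the reactant end of the path and a charge of -0.53 e on C4 at the transition state. Atom C9 has a charge of 0.52 e on C9 at the reactant end of the path and a charge of 0.67 e on C9 at the transition state.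

There remains the position of the saddle point along the path. C9-C4 has covered 85% of the way to its product bond order. The blind forecast that the transition state would be central does not hold: the transition state is late.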